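`[CH:2]#[N+:8][NH-:4].c1coc([C:3]#[CH:5])c1`

Exam question: what changes in the ring closure of `C#[N+][NH-]` with a terminal alkyne when the group on C3 of the alkyne is a 2-furyl group in place of a 3,5-difluorophenyl group?

The two members are drawn as `[CH:2]#[N+:8][NH-:4].c1coc([C:3]#[CH:5])c1>>c1coc(-[c:3]2[cH:2][n:8][nH:4][cH:5]2)c1` and `[CH:2]#[N+:8][NH-:4].Fc1cc(F)cc([C:3]#[CH:5])c1>>Fc1cc(F)cc(-[c:3]2[cH:2][n:8][nH:4][cH:5]2)c1`. In both, the varied ring is bonded directly to C3, the inner alkyne carbon, and C5, the other alkyne carbon, carries a hydrogen. The 2-furyl group is a ring of five atoms with its oxygen next to the attachment carbon. The 3,5-difluorophenyl group is a ring of six carbons with two fluorines, neither of them on a carbon next to the attachment carbon. In the other molecule, C2 is triple-bonded to N8, which bears the formal positive charge, and N4 bears the formal negative charge and a hydrogen. Two bonds form, C2-C3 and N4-C5. The new ring has five atoms: C3, C2, N8, N4 and C5. The varied group therefore stands on an atom that gains a bond, and C3 separates it from C5, the atom that gains the other one.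

Two questions are open. How high is the barrier in each member? And do the two new bonds, one at the substituted carbon and one at the hydrogen-bearing carbon, stand differently at the transition state?

Unless the sentence names something else, read every energy as electronic energy at ωB97M-V/def2-TZVP on geometries from B3LYP-D3(BJ)/def2-SVP in the gas phase and every barrier as measured from the separated molecules. For the exchange of the group, from the 3,5-difluorophenyl member to the 2-furyl member the barrier in electronic energy above the separated molecules at ωB97M-V/def2-TZVP//B3LYP-D3(BJ)/def2-SVP in the gas phase goes down by 1.5 kcal/mol, from 9.0 kcal/mol to 7.5 kcal/mol.

Now to the transition states, where the reacting atoms form a ring of five atoms in each member. Bond orders are Wiberg bond orders in the IAO basis, at B3LYP-D3(BJ)/def2-SVP. The bond at the substituted carbon is C2-C3, and its partner in the ring closure is N4-C5. How do these two compare within each member? At the transition state of the 3,5-difluorophenyl member, N4-C5 and C2-C3 are about equally far along, and N4-C5 and C2-C3 are about equally far along at the transition state of the 2-furyl member.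

Where on the path do these structures stand? In the calculation, the transition state is early in both members. Set side by side, the two members are about the same in the mean share of their change in bond order that the two forming bonds have made, the share of its change in bond order that C2-C3 has made, the share of its change in bond order that N4-C5 has made and the synchronicity, all at the transition state.

Where does the step end? The reaction energy in electronic energy between the separate, relaxed molecules of the two sides at ωB97M-V/def2-TZVP//B3LYP-D3(BJ)/def2-SVP in the gas phase for the 3,5-difluorophenyl member, -111.5 kcal/mol, is higher than that for the 2-furyl member, -112.8 kcal/mol.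

Returning to the barrier, the barrier in electronic energy above the separated molecules at B3LYP-D3(BJ)/def2-SVP in the gas phase for the 2-furyl member, 4.8 kcal/mol, is lower than that for the 3,5-difluorophenyl member, 6.5 kcal/mol.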